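Two bonds have to be made in `C/[CH:5]=[CH:4]/[CH:6]=[CH2:8].CN(C)C(=O)C[CH:1]=[O:2]>>CN(C)C(=O)C[C@H:1]1[C@H:5](C)[CH:4]=[CH:6][CH2:8][O:2]1`: C5-C1 and C8-O2. Nothing is drawn as breaking outright. C1-O2 drops to a single bond, C5-C4 drops to a single bond and C6-C8 drops to a single bond, while C4-C6 rises to a double bond. C1 and O2 are the two ends of the carbonyl group; C5 and C8 are the two ends of the diene, and the methyl group stands on C5. The ring that closes holds six atoms: C1, C5, C4, C6, C8 and O2.

The diene `C=C/C=C/C` stays the same throughout, and the change lies on the aldehyde. In `CN(C)C(=O)C[CH:1]=[O:2]` the carbonyl carbon C1 carries a methylene, and that methylene carries the dimethylcarbamoyl group. In `[O:2]=[CH:1]Cc1ccco1` the same methylene carries the 2-furyl group. The varied group therefore stands on neither atom of a new bond, and the methylene lies between it and C1.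

What has to be known? Does a change at that remove reach the barrier at all? If it does, does it reach C5-C1, at the carbon bearing the methylene, or C8-O2, at the other end of the ring? Does the charge on the oxygen differ? Does the finished ring differ in energy?

For the energies, unless the sentence names something else, read every energy as electronic energy at ωB97M-V/def2-TZVP on geometries from B3LYP-D3(BJ)/def2-SVP in the gas phase and every barrier as measured from the separated molecules. Each member's transition state is the exo one; the endo paths are not compared here. Does the barrier answer to the group? From the dimethylcarbamoyl member to the 2-furyl member the barrier in electronic energy above the separated molecules at ωB97M-V/def2-TZVP//B3LYP-D3(BJ)/def2-SVP in the gas phase goes up by 3.0 kcal/mol, from 24.7 kcal/mol to 27.7 kcal/mol.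

A barrier is a single number for the whole reacting pair. Where the group acts has to be looked for at the saddle points themselves, and for that charges are IAO charges and bond orders are Wiberg bond orders in the IAO basis, at B3LYP-D3(BJ)/def2-SVP. Where on the path do the two saddle points stand? The transition state is central in both members.

The bond to ask about is C5-C1, then C8-O2. How far have these bonds come, what charge sits on their carbons, and how evenly do they change? The two members are about the same in the mean share of their change in bond order that the two forming bonds have made, the charge on C5, the charge on C8, the charge on C1 and the synchronicity, all at the transition state.

That leaves the oxygen of the aldehyde, O2. The calculation places -0.45 e on O2 at the transition state of the dimethylcarbamoyl member, and beside it -0.43 e on O2 at the transition state of the 2-furyl member.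

And where does the step end? The reaction energy in electronic energy between the separate, relaxed molecules of the two sides at ωB97M-V/def2-TZVP//B3LYP-D3(BJ)/def2-SVP in the gas phase for the dimethylcarbamoyl member, -27.3 kcal/mol, and that for the 2-furyl member, -27.5 kcal/mol, are about the same.

One question remains, about the method that supplied the geometries. Does it give the two barriers in the same order? In the calculation, the barrier in electronic energy above the separated molecules at B3LYP-D3(BJ)/def2-SVP in the gas phase for the dimethylcarbamoyl member, 18.1 kcal/mol, is lower than that for the 2-furyl member, 22.6 kcal/mol.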